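`CO[C:3](=O)[C@@:2]1(C)[CH:9]=[CH:5][C:8](c2ccccc2Cl)=[CH:6]1`

I look at the drawn reactant first. The ring has five carbons. C2 is its saturated carbon, and it bears a methyl group and the ester carbon C3. Its ring neighbours are C9 and C6, and each of them carries one hydrogen. C5 sits next to C9. The chlorophenyl group sits on C8, between C5 and C6. I write the step down as drawn: `CO[C:3](=O)[C@@:2]1(C)[CH:9]=[CH:5][C:8](c2ccccc2Cl)=[CH:6]1>>CO[C:3](=O)[C@@H:9]1[C:2](C)=[CH:6][C:8](c2ccccc2Cl)=[CH:5]1`.

Now I read the changes. C3-C9 forms and C3-C2 breaks. C2-C6 rises to a double bond, and so does C5-C8. C9-C5 drops to a single bond, and so does C8-C6. As drawn, from left to right, this step is a [1,5]-sigmatropic shift of an acyl group around a cyclopentadiene ring.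

What should this cost? The forecaster reasoned that an ester group should migrate more easily than an alkyl group. It reasoned that the carbonyl carbon could accept electron density from the diene fragment in a bridged transition state. It expected a barrier clearly under that of an alkyl walk. The forecaster thought that a methyl group on a ring double bond would give a more substituted diene. It expected the product to lie below the reactant.

Now I want numbers. Barriers are counted from the reactant at its lowest located minimum; unless something else is named they are given in electronic energy, in the gas phase, at ωB97M-V/def2-TZVP//B3LYP-D3(BJ)/def2-SVP. The calculation finds a barrier in electronic energy above the reactant at its lowest located minimum at ωB97M-V/def2-TZVP//B3LYP-D3(BJ)/def2-SVP in the gas phase that comes to 31.2 kcal/mol. The blind forecast of 24.0 kcal/mol for the barrier in electronic energy above the reactant at its lowest located minimum at ωB97M-V/def2-TZVP//B3LYP-D3(BJ)/def2-SVP in the gas phase lies 7.2 kcal/mol under the calculated value.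

That height is my reference from here on. I go through the kinds of energy one at a time. Zero-point energy is the vibrational energy that a molecule keeps even at absolute zero. With that term in, I write a barrier in electronic energy with zero-point energy above the reactant at its lowest located minimum at ωB97M-V/def2-TZVP//B3LYP-D3(BJ)/def2-SVP in the gas phase that comes to 29.7 kcal/mol. Enthalpy is the next kind, and there I have a barrier in enthalpy above the reactant at its lowest located minimum at ωB97M-V/def2-TZVP//B3LYP-D3(BJ)/def2-SVP in the gas phase that comes to 29.6 kcal/mol. Free energy comes next, with a barrier in free energy (harmonic, 1 atm) above the reactant at its lowest located minimum at ωB97M-V/def2-TZVP//B3LYP-D3(BJ)/def2-SVP in the gas phase that comes to 30.6 kcal/mol. Then I change the treatment of the low modes and reach a barrier in free energy (low modes after Grimme, 1 atm) above the reactant at its lowest located minimum at ωB97M-V/def2-TZVP//B3LYP-D3(BJ)/def2-SVP in the gas phase that comes to 30.0 kcal/mol. The standard state is my last change of kind, and it leaves me with a barrier in free energy (harmonic, 1 M) above the reactant at its lowest located minimum at ωB97M-V/def2-TZVP//B3LYP-D3(BJ)/def2-SVP in the gas phase that comes to 30.6 kcal/mol and a barrier in free energy (low modes after Grimme, 1 M) above the reactant at its lowest located minimum at ωB97M-V/def2-TZVP//B3LYP-D3(BJ)/def2-SVP in the gas phase that comes to 30.0 kcal/mol.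

Next I keep the structures and swap the method. Keeping the structures of the saddle point and of the minima on both sides as B3LYP-D3(BJ)/def2-SVP gave them, the barrier in electronic energy above the reactant at its lowest located minimum in the gas phase is 28.9 kcal/mol at B3LYP-D3(BJ)/def2-SVP, 27.9 kcal/mol at PBE0-D3(BJ)/def2-TZVP, 31.0 kcal/mol at ωB97X-D/6-311+G(d,p) and 31.2 kcal/mol at ωB97M-V/def2-TZVP. I also want one shift spelled out: in electronic energy in the gas phase, the change from B3LYP-D3(BJ)/def2-SVP to ωB97X-D/6-311+G(d,p)//B3LYP-D3(BJ)/def2-SVP raises the barrier, counted from the reactant at its lowest located minimum, by 2.1 kcal/mol.

Solvent is the last thing I vary. Going from the gas phase to a conductor-like polarizable continuum model of acetonitrile at B3LYP-D3(BJ)/def2-SVP, in electronic energy, moves the barrier, counted from the reactant at its lowest located minimum, by 0.1 kcal/mol, which counts as about the same, and going from the gas phase to the SMD (solvation model based on density) continuum model of acetonitrile at B3LYP-D3(BJ)/def2-SVP, in electronic energy, moves the barrier, counted from the reactant at its lowest located minimum, by 0.3 kcal/mol, which counts as about the same. I repeat that for the other solvent: going from the gas phase to a conductor-like polarizable continuum model of toluene at B3LYP-D3(BJ)/def2-SVP, in electronic energy, moves the barrier, counted from the reactant at its lowest located minimum, by 0.0 kcal/mol, which counts as about the same, and going from the gas phase to the SMD (solvation model based on density) continuum model of toluene at B3LYP-D3(BJ)/def2-SVP, in electronic energy, moves the barrier, counted from the reactant at its lowest located minimum, by 0.2 kcal/mol, which counts as about the same.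

Now I turn to where the step leads. The step has a -3.6 kcal/mol reaction energy in electronic energy between the minima at the two ends of the path at ωB97M-V/def2-TZVP//B3LYP-D3(BJ)/def2-SVP in the gas phase. I note a -4.2 kcal/mol reaction energy in electronic energy between the minima at the two ends of the path at B3LYP-D3(BJ)/def2-SVP in the gas phase. I also have a -3.0 kcal/mol reaction energy in electronic energy between the separate, relaxed molecules of the two sides at ωB97M-V/def2-TZVP//B3LYP-D3(BJ)/def2-SVP in the gas phase. The blind forecast of -4.0 kcal/mol for the reaction energy in electronic energy between the separate, relaxed molecules of the two sides at ωB97M-V/def2-TZVP//B3LYP-D3(BJ)/def2-SVP in the gas phase lies 1.0 kcal/mol under the calculated value and counts as a hit.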